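A: Start from the structure as drawn, `C=C(C)[N@H+:4]([O-:2])[C:7](N)=O`. N4 carries a formal positive charge and four substituents: a hydrogen, the isopropenyl group, the oxide oxygen O2 with its formal negative charge, and the carbonyl carbon C7. C7 in turn bears an amino group and its own carbonyl oxygen.

B: So the negative oxygen and the carbonyl carbon are both attached to N4, one atom apart from each other. What does the product look like?

A: `C=C(C)[NH:4][O:2][C:7](N)=O`. The formal charges are gone, and O2 now stands between N4 and C7. The whole carbamoyl group has moved from nitrogen to oxygen.

B: Which bonds does that take?

A: Two. C7-O2 forms and N4-C7 breaks, in the same step. The bond between N4 and O2 is there on both sides of the arrow.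

B: Then the reacting atoms at the saddle point are N4, O2 and C7?

A: Yes, they form a ring of three atoms there.

B: How high is the climb through that ring? And how much does the answer depend on the level chosen?

A: A convention comes before any number: energies are given in electronic energy at B3LYP-D3(BJ)/def2-SVP in the gas phase, unless something else is named, and a barrier is counted from the minimum at the reactant end of the path. The saddle point and the minima on both sides were optimised at that level, and every other level is a single point on those structures.

B: Begin with the geometry's own level, then.

A: The calculation finds a 21.8 kcal/mol barrier in electronic energy above the minimum at the reactant end of the path at B3LYP-D3(BJ)/def2-SVP in the gas phase. Across the step it gives a reaction energy in electronic energy between the minima at the two ends of the path at B3LYP-D3(BJ)/def2-SVP in the gas phase that comes to -25.1 kcal/mol.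

B: What is left when the dispersion term is taken out?

A: What comes out is a 20.8 kcal/mol barrier in electronic energy above the minimum at the reactant end of the path at B3LYP/def2-SVP//B3LYP-D3(BJ)/def2-SVP in the gas phase. As for the term itself, at B3LYP-D3(BJ)/def2-SVP, in electronic energy, the D3(BJ) dispersion term moves the barrier, counted from the minimum at the reactant end of the path, by 0.9 kcal/mol, which counts as about the same.

B: Now the levels with the other basis set, one after another.

A: The next one yields a 20.6 kcal/mol barrier in electronic energy above the minimum at the reactant end of the path at M06-2X/def2-TZVP//B3LYP-D3(BJ)/def2-SVP in the gas phase. Its energy across the step is a reaction energy in electronic energy between the minima at the two ends of the path at M06-2X/def2-TZVP//B3LYP-D3(BJ)/def2-SVP in the gas phase that comes to -24.9 kcal/mol.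

B: And the shift of the barrier?

A: Set against B3LYP-D3(BJ)/def2-SVP, M06-2X/def2-TZVP//B3LYP-D3(BJ)/def2-SVP lowers the barrier, counted from the minimum at the reactant end of the path, by 1.2 kcal/mol, both in electronic energy in the gas phase.

B: What does the remaining level give for the barrier?

A: Computed there is a 20.5 kcal/mol barrier in electronic energy above the minimum at the reactant end of the path at ωB97M-V/def2-TZVP//B3LYP-D3(BJ)/def2-SVP in the gas phase.

B: And across the step?

A: There it has a reaction energy in electronic energy between the minima at the two ends of the path at ωB97M-V/def2-TZVP//B3LYP-D3(BJ)/def2-SVP in the gas phase that comes to -24.8 kcal/mol.

B: The shift against the geometry's own level?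

A: Set against B3LYP-D3(BJ)/def2-SVP, ωB97M-V/def2-TZVP//B3LYP-D3(BJ)/def2-SVP lowers the barrier, counted from the minimum at the reactant end of the path, by 1.2 kcal/mol, both in electronic energy in the gas phase.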